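Start with the drawing: `CO[c:7]1[cH:1][cH:8]o[cH:4]1.COCC[CH:6]=[O:5]>>COCC[C@H:6]1[C@@H:4]2O[C@@H:8]([CH:1]=[C:7]2OC)[O:5]1`. Which groups sit where? On the five-membered ring, a methoxy group stands on C7, and C7 is bonded to C4 and C1. C4 and C8 are the two ring carbons bonded to the ring oxygen, and each carries a hydrogen. In the other molecule, C6 carries a hydrogen and a chain that ends in a methoxy group, and O5 is its carbonyl oxygen. Two bonds must form: C4-C6 and C8-O5. C6-O5 drops to a single bond, and C7-C1 rises to a double bond. C4-C7 and C1-C8 drop to single bonds.

The step drawn here, read from left to right, is a hetero-Diels-Alder reaction of a diene with a heterodienophile.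

How high should the barrier be? The forecaster reasoned that the methoxy group would make the ring more nucleophilic. It thought the carbonyl only weakly activated. The forecaster argued that the ring would have to surrender its aromatic stabilisation. As for the overall energy, the forecaster reasoned that two sigma bonds would replace two pi bonds. It argued that the lost ring stabilisation and the bridged frame would offset much of that gain. The forecaster concluded that the reaction should end downhill.

Now you need a convention: unless something else is named, an energy here is an electronic energy at ωB97M-V/def2-TZVP on geometries from B3LYP-D3(BJ)/def2-SVP in the gas phase and a barrier is counted from the separated molecules. The calculation gives a 20.5 kcal/mol barrier in electronic energy above the separated molecules at ωB97M-V/def2-TZVP//B3LYP-D3(BJ)/def2-SVP in the gas phase. The blind forecast of 26.0 kcal/mol for the barrier in electronic energy above the separated molecules at ωB97M-V/def2-TZVP//B3LYP-D3(BJ)/def2-SVP in the gas phase lies 5.5 kcal/mol over the calculated value.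

What happens as you change the kind of energy? The first rung up the ladder is a 22.8 kcal/mol barrier in electronic energy with zero-point energy above the separated molecules at ωB97M-V/def2-TZVP//B3LYP-D3(BJ)/def2-SVP in the gas phase. Then you meet a 21.8 kcal/mol barrier in enthalpy above the separated molecules at ωB97M-V/def2-TZVP//B3LYP-D3(BJ)/def2-SVP in the gas phase. The next rung is a 36.8 kcal/mol barrier in free energy (harmonic, 1 atm) above the separated molecules at ωB97M-V/def2-TZVP//B3LYP-D3(BJ)/def2-SVP in the gas phase. Its partner with the other treatment of low modes is a 37.2 kcal/mol barrier in free energy (low modes after Grimme, 1 atm) above the separated molecules at ωB97M-V/def2-TZVP//B3LYP-D3(BJ)/def2-SVP in the gas phase.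

The standard state of a free energy for dissolved species is the fixed reference concentration at which every species is counted. On that footing you find a 34.9 kcal/mol barrier in free energy (harmonic, 1 M) above the separated molecules at ωB97M-V/def2-TZVP//B3LYP-D3(BJ)/def2-SVP in the gas phase. The same state with the other treatment of low modes brings a 35.3 kcal/mol barrier in free energy (low modes after Grimme, 1 M) above the separated molecules at ωB97M-V/def2-TZVP//B3LYP-D3(BJ)/def2-SVP in the gas phase.

And where do you start the count? Move the zero to the complex, and you read a 23.5 kcal/mol barrier in electronic energy above the complex of the two partners at ωB97M-V/def2-TZVP//B3LYP-D3(BJ)/def2-SVP in the gas phase. From that same zero, the free-energy counterpart is a 28.1 kcal/mol barrier in free energy (harmonic, 1 M) above the complex of the two partners at ωB97M-V/def2-TZVP//B3LYP-D3(BJ)/def2-SVP in the gas phase. Counted from the complex of the two partners the barrier in electronic energy at B3LYP-D3(BJ)/def2-SVP in the gas phase is 6.2 kcal/mol higher than counted from the separated molecules. The depth of the complex is no sharp number here: in a double-zeta basis close partners borrow each other's basis functions, and that lowers both the complex and the transition state by a few kcal/mol against the separated molecules.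

Where does the step lead? The two sides show a -4.4 kcal/mol reaction energy in electronic energy between the separate, relaxed molecules of the two sides at ωB97M-V/def2-TZVP//B3LYP-D3(BJ)/def2-SVP in the gas phase. The blind forecast of -9.0 kcal/mol for the reaction energy in electronic energy between the separate, relaxed molecules of the two sides at ωB97M-V/def2-TZVP//B3LYP-D3(BJ)/def2-SVP in the gas phase lies 4.6 kcal/mol under the calculated value. The path has a -1.4 kcal/mol reaction energy in electronic energy between the minima at the two ends of the path at ωB97M-V/def2-TZVP//B3LYP-D3(BJ)/def2-SVP in the gas phase. The geometry method gives a 5.4 kcal/mol reaction energy in electronic energy between the minima at the two ends of the path at B3LYP-D3(BJ)/def2-SVP in the gas phase.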